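The reaction is `C[CH2:7][CH:8](C(O)(O)[C:5](O)=[O:3])[OH:9]>>C[CH2:7][C:5](O)(C(O)(O)[CH:8]=[O:9])[OH:3]`. Start with what is drawn in the reactant `C[CH2:7][CH:8](C(O)(O)[C:5](O)=[O:3])[OH:9]`. C8 is a carbinol carbon: it carries the hydroxyl group O9-H9, a hydrogen, and the ethyl group through its methylene carbon C7. Next to C8 stands a carbon with two hydroxyl groups, and on the other side of that carbon stands C5, the carbon of a carboxylic acid whose carbonyl oxygen is O3. So the two reacting ends are kept apart by one carbon that takes no part in the change.

In the product `C[CH2:7][C:5](O)(C(O)(O)[CH:8]=[O:9])[OH:3]` the ethyl group has moved. The C7-C8 bond breaks and the C5-C7 bond forms. The hydroxyl hydrogen moves as well: the O9-H9 bond breaks and the O3-H9 bond forms. C8-O9 rises to a double bond, which leaves an aldehyde at C8. C5-O3 drops to a single bond, which leaves C5 with two hydroxyl groups. The reacting atoms form a ring of six at the transition state.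

What would one expect from these drawings alone? The forecaster reasoned that a saturated alkyl carbon has no lone pair or pi orbital to support it while it bridges two carbons. It thought that C7 would be poorly bonded at the top of the climb, and that both C8 and C5 would have to rehybridize heavily. The moving hydrogen was expected to help only somewhat, by building carbonyl character at C8 and by softening the carbonyl group at C5. From this the forecaster concluded that the barrier should be very high. It argued that C7 must bridge both carbons at once, so the loss of the old carbon-carbon bond and the making of the new one should go together. The forecaster judged the product to be the poorer side in energy, so it expected a late transition state. Hydrogen transfer and ethyl shift should pass over a single saddle in one stage.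

Now the path itself, with two conventions set down beforehand. On the energies, barriers are counted from the minimum at the reactant end of the path; unless something else is named they are given in electronic energy, in the gas phase, at B3LYP-D3(BJ)/def2-SVP. On the bonds, by bond order is meant the Wiberg bond order in the IAO basis.

The place to look initially is the ethyl carbon between its two partners, and the hydrogen between its two oxygens. 25% into the stretch of the path in which the bonds change, the electronic energy at B3LYP-D3(BJ)/def2-SVP in the gas phase stands at 48.7 kcal/mol above the minimum at the reactant end of the path; C5-C7 is 2.41 Å long (bond order 0.06), O3-H9 is 1.58 Å long (0.14), C7-C8 is 2.01 Å long (0.77), O9-H9 is 0.98 Å long (0.72).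

Next, look at the ethyl carbon and the hydrogen again, this time at the top of the profile. 50% into that stretch the energy stands at 74.7 kcal/mol; C5-C7 is 2.23 Å long (bond order 0.37), O3-H9 is 1.07 Å long (0.58), C7-C8 is 2.21 Å long (0.35), O9-H9 is 1.42 Å long (0.27).

For the two bonds to hydrogen, along the path O9-H9 and O3-H9 change together. On the two carbon-carbon bonds, the blind forecast that the two bonds would change together along the path has the bond orders leaning against it: they put the breaking of C7-C8 ahead of the forming of C5-C7, though the lead is not wide enough on every measure for a firm call. Where the top lies: the forecast that the transition state would be late does not hold: judged by how far the bond changes have come, the transition state is central. The forecast that the path would run in one stage holds: the path has a single stage.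

That leaves the height of the climb. The path's own profile has a barrier of 74.9 kcal/mol in electronic energy above the minimum at the reactant end of the path at B3LYP-D3(BJ)/def2-SVP in the gas phase. A single-point energy on the same geometries yields a barrier of 80.1 kcal/mol in electronic energy above the minimum at the reactant end of the path at ωB97M-V/def2-TZVP//B3LYP-D3(BJ)/def2-SVP in the gas phase. As to the height, the blind forecast of 55.0 kcal/mol for the barrier in electronic energy above the minimum at the reactant end of the path at B3LYP-D3(BJ)/def2-SVP in the gas phase lies 19.9 kcal/mol under the calculated value.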